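I start with the ring of atoms in which the bonds change. I write the step down: `C/[N:4]=[N+:5](\C)[N-:7]C1CC1.CO[CH:6]=[CH2:2]>>CO[C@H:6]1[N:7](C2CC2)[N:5](C)[N:4](C)[CH2:2]1`. At the saddle point the reacting atoms N4, N5, N7, C6 and C2 form a ring of five atoms, and its shape is exo. As drawn, from left to right, this step is a 1,3-dipolar cycloaddition of an azimine to an alkene.

Now I read the partners. N4 carries a methyl group and is drawn double to N5. N5 carries a methyl group and the formal positive charge. N7 carries the cyclopropyl group and the formal negative charge. In the alkene, C6 bears the methoxy group and C2 is the methylene end. Two bonds must form. N4-C2 is a new bond at the methylene end. N7-C6 is a new bond at the methoxy carbon. N4-N5 drops to a single bond. C2-C6 drops to a single bond.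

I fix the geometries next. The saddle point and the minima on both sides were optimised at B3LYP-D3(BJ)/def2-SVP. Every other level I use is a single point on those geometries.

Three questions stand open. How high is the barrier? How much energy lies between the two sides? What does each other level give for these two quantities?

Unless something else is named, an energy here is an electronic energy at B3LYP-D3(BJ)/def2-SVP in the gas phase and a barrier is counted from the separated molecules. I begin at the geometry's own level. The step faces a 17.3 kcal/mol barrier at B3LYP-D3(BJ)/def2-SVP in the gas phase, in electronic energy, above the separated molecules. Between its two ends lies a reaction energy of -35.2 kcal/mol at B3LYP-D3(BJ)/def2-SVP in the gas phase, in electronic energy, between the separate, relaxed molecules of the two sides.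

Now I change the functional and keep the basis set, which brings me to B3LYP/def2-SVP. This single point yields a 27.0 kcal/mol barrier at B3LYP/def2-SVP//B3LYP-D3(BJ)/def2-SVP in the gas phase, in electronic energy, above the separated molecules. I state the shift plainly: in electronic energy in the gas phase, the change from B3LYP-D3(BJ)/def2-SVP to B3LYP/def2-SVP//B3LYP-D3(BJ)/def2-SVP raises the barrier, counted from the separated molecules, by 9.7 kcal/mol. For the two ends of the step, I get a reaction energy of -26.6 kcal/mol at B3LYP/def2-SVP//B3LYP-D3(BJ)/def2-SVP in the gas phase, in electronic energy, between the separate, relaxed molecules of the two sides.

Then I change the basis set and keep the functional of the geometry's own level, which brings me to B3LYP-D3(BJ)/def2-TZVP. This single point yields a 22.7 kcal/mol barrier at B3LYP-D3(BJ)/def2-TZVP//B3LYP-D3(BJ)/def2-SVP in the gas phase, in electronic energy, above the separated molecules. Again I state the shift: in electronic energy in the gas phase, the change from B3LYP-D3(BJ)/def2-SVP to B3LYP-D3(BJ)/def2-TZVP//B3LYP-D3(BJ)/def2-SVP raises the barrier, counted from the separated molecules, by 5.4 kcal/mol. For the two ends of the step, the last number is a reaction energy of -26.7 kcal/mol at B3LYP-D3(BJ)/def2-TZVP//B3LYP-D3(BJ)/def2-SVP in the gas phase, in electronic energy, between the separate, relaxed molecules of the two sides. Outside that comparison, ωB97M-V/def2-TZVP, which benchmarks usually find more accurate, gives this step a barrier of 22.9 kcal/mol and a reaction energy of -39.0 kcal/mol on the same geometries.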